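`C[C:1]1=[CH:8][C@H:7]2[C:11](=O)[O:10][C@@H:4]1[CH:3]=[C:5]2C(F)(F)F>>C[c:1]1[cH:8][cH:7][c:5](C(F)(F)F)[cH:3][cH:4]1.O=[C:11]=[O:10]`

`COB(OC)[C:5]1=[CH:3][C@@H:4]2[C:1](C)=[CH:8][C@H:7]1[C:11](=O)[O:10]2>>COB(OC)[c:5]1[cH:7][cH:8][c:1](C)[cH:4][cH:3]1.O=[C:11]=[O:10]`

Taken from left to right as drawn, each of the two reactions is a retro-Diels-Alder loss of carbon dioxide from the bicyclic adduct of a 2-pyrone and an alkyne.

Same in both: on the left-hand side, a six-membered carbon ring C1, C8, C7, C5, C3, C4 with a methyl group on C1, spanned from C7 to C4 by a two-atom bridge of the carbonyl carbon C11 and the oxygen O10. On the right-hand side of each reaction stand a benzene ring carrying that methyl group and the group from C5, and one molecule of carbon dioxide.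

Gone on the right: C7-C11 and C4-O10, the two bonds that tie the bridge to the carbon ring. C11 and O10 end up in the carbon dioxide, where O10-C11 rises to a double bond. C7-C8, C7-C5, C1-C4 and C4-C3, drawn single on the left, gain double-bond character in the benzene ring. C8-C1 and C5-C3, drawn double on the left, are bonds of that benzene ring on the right.

The one change is the group on C5: a trifluoromethyl group in the trifluoromethyl member, a dimethoxyboryl group, attached through boron, in the dimethoxyboryl member. On the left, C5 is an atom of C5-C3 and C7-C5, and it is directly bonded to C7, the carbon that carries the breaking C7-C11. C3 stands between C5 and C4, the carbon of the breaking C4-O10. On the right, the group sits on ring atom C5, para to C1.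

The same structures, those optimised at B3LYP-D3(BJ)/def2-SVP, are used at both levels; gas phase and electronic energy are common to the four reaction energies; two reaction energies within 1.0 kcal/mol of each other are too close to call; otherwise the more negative one is named as the lower; a reaction energy is, for both members, the difference between the separate, relaxed molecules of the two sides, left-hand side subtracted from right-hand side. The trifluoromethyl member has a reaction energy of -46.1 kcal/mol at M06-2X/def2-TZVP, the dimethoxyboryl member one of -42.0 kcal/mol; the difference comes to 4.1 kcal/mol, and the lower value belongs to the trifluoromethyl member. At ωB97M-V/def2-TZVP the trifluoromethyl member shows a reaction energy of -43.6 kcal/mol, the dimethoxyboryl member one of -39.7 kcal/mol, so that the trifluoromethyl member lies 3.9 kcal/mol lower. On paper, the dimethoxyboryl member's reaction forwards and the trifluoromethyl member's backwards add up to an exchange, whose energy is the dimethoxyboryl member's reaction energy less the trifluoromethyl member's. From M06-2X/def2-TZVP to ωB97M-V/def2-TZVP, +2.5 kcal/mol is the shift of the trifluoromethyl member's reaction energy and +2.3 kcal/mol that of the dimethoxyboryl member's; with its sign, the difference is +4.1 kcal/mol before and +3.9 kcal/mol after the change, 0.2 kcal/mol apart. For 329 counted pairs from 247 reactions of the class, by size, reaction energies shift by 2.7 kcal/mol in the median and differences change by 0.2 kcal/mol; eight in ten differences change by no more than 0.3 kcal/mol; a lower member is named at M06-2X/def2-TZVP in 245 pairs; at ωB97M-V/def2-TZVP that member stays lower in 231, gives way in none, and the call is too close in 14; the pairs counted for the class include this pair. If a pair is a new one of this class, the difference at M06-2X/def2-TZVP is kept as the estimate at ωB97M-V/def2-TZVP, with 0.3 kcal/mol either way covering eight cases out of ten; the lower member stays the lower in 231 of 245 pairs that can be ranked; a difference changes by 0.2 kcal/mol in the median, a reaction energy on its own shifts by 2.7 kcal/mol: at least twice as much; the 0.3 kcal/mol reflects how the differences scatter, not how accurate either level is. In this pair the difference changes by 0.2 kcal/mol, within the rule's 0.3 kcal/mol; the trifluoromethyl member stays the lower member, at M06-2X/def2-TZVP and at ωB97M-V/def2-TZVP.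

How often such an estimate holds was counted on some computed cases of the class; for further cases it may hold less often.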